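I start where the forecaster started. To the forecaster, this looked like a cyclic loss of ammonia from a saturated carbon. I check that against the drawing of `C[CH:5]([NH2:6])[N:2](C(N)=O)[NH2:9]`. C5 carries a methyl group, the amino nitrogen N6 and the nitrogen N2. N2 carries the carbamoyl group and the terminal nitrogen N9. H9 sits on N9. In the products, `[H]/[N:9]=[N+:2](\C(N)=O)[CH-:5]C` and `[NH3:6]`, the former H9 sits on N6. Three bonds are at stake. N9-H9 breaks. N6-H9 forms. C5-N6 breaks. I count the ring of reacting atoms: C5, N6, H9, N9, N2. Five atoms. The fragment that stays is drawn with a positive N2 and a negative C5.

Now the forecaster's reasoning. The forecaster thought that N9 would give up its hydrogen only reluctantly. It reasoned that N6 should be a poor taker of that hydrogen. The forecaster argued that the leaving group would get no push from a strong new pi bond at C5. It expected charge separation to develop there. The forecaster judged that the positive neighbour would help the negative carbon only somewhat, and that the methyl group would hurt it. It reasoned that the carbamoyl group should pull density from the nitrogen that must turn positive. The forecaster held that all of this would make the step costly. With no surroundings to steady the separated charges, the forecaster expected the product to lie above the reactant. It therefore expected a transition state that would look like the product. The carbon-nitrogen bond should then be stretched long at the saddle point. The new bond from N6 to the hydrogen should be close to finished, yet longer than a settled one.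

I turn to the calculation, geometry to begin with. The path runs in one stage. The starting geometry has C5-N6 at 1.46 Å at the reactant end of the path and N9-H9 at 1.02 Å. The saddle point comes out with 1.13 Å for N6-H9 and 1.99 Å for C5-N6 and 1.55 Å for N9-H9 at the transition state. For reference, the calculation gives N6-H9 at 1.03 Å at the product end of the path. The saddle point carries a single imaginary frequency of 671i cm-1. What moves in that mode? N9-H9 makes up 61% of the stretching of the three forming and breaking bonds in the imaginary mode.

Next I ask how far the bonds have gone. A convention is needed: charges are IAO charges and bond orders are Wiberg bond orders in the IAO basis, at B3LYP-D3(BJ)/def2-SVP. The calculation finds that N6-H9 has covered 70% of the way to its product bond order at the transition state, and that N9-H9 has covered 71% of the way to its product bond order. For the carbon-nitrogen bond, C5-N6 has covered 58% of the way to its product bond order. Over all of them, on average the three forming and breaking bonds stand at 66% of their change in bond order. The bond that links the carbon to the central nitrogen also deserves a look. The calculation gives a bond order of 1.29 for C5-N2. Where does the charge go? The calculation gives N9 with a charge of -0.45 e at the reactant end of the path and then N9 with a charge of -0.64 e at the transition state.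

Now the energies. The convention: the level is ωB97M-V/def2-TZVP//B3LYP-D3(BJ)/def2-SVP in the gas phase and the energies are given in electronic energy, unless something else is named; a barrier is counted from the minimum at the reactant end of the path. The climb comes out as a barrier of 60.8 kcal/mol in electronic energy above the minimum at the reactant end of the path at ωB97M-V/def2-TZVP//B3LYP-D3(BJ)/def2-SVP in the gas phase. Across the step as a whole the calculation gives a reaction energy of 41.4 kcal/mol in electronic energy between the minima at the two ends of the path at ωB97M-V/def2-TZVP//B3LYP-D3(BJ)/def2-SVP in the gas phase.

I go through the guesses one by one. On the height of the climb: the blind forecast of 48.0 kcal/mol for the barrier in electronic energy above the minimum at the reactant end of the path at ωB97M-V/def2-TZVP//B3LYP-D3(BJ)/def2-SVP in the gas phase came out 12.8 kcal/mol too low. On where the saddle point lies: the blind forecast that the transition state would be late holds: the saddle point is late. On the new bond to the hydrogen: the blind forecast of 1.25 Å for N6-H9 at the transition state came out 0.12 Å too long, which counts as a hit. On the departing nitrogen: the forecast of 2.05 Å for C5-N6 came out 0.06 Å too long, which counts as a hit.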